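`CC(N)(C[CH:6](N)[CH3:4])[C:3](O)=[O:8]`

A: C6 carries an amino group, the hydrogen H6 and the methyl carbon C4, and H4 sits on that methyl carbon. C3 is the carboxyl carbon, with a hydroxyl group and the doubly bonded O8, and its neighbour bears an amino group and a methyl group. I propose this step: `CC(N)(C[CH:6](N)[CH3:4])[C:3](O)=[O:8]>>CC(N)(C[C:6](N)=[CH2:4])[CH:3](O)[OH:8]`.

B: Which atoms move?

A: H6 passes from C6 to O8, and H4 passes from C4 to C3. So C3-H4 and O8-H6 form, while C4-H4 and C6-H6 break. C6-C4 rises to a double bond and C3-O8 drops to a single bond. The reacting atoms form a ring of six atoms at the transition state.

B: What would one expect from the structures alone?

A: The forecaster reasoned that a very stable carboxylic acid would give way to a poor replacement, so the step should be strongly uphill and the transition state should be late. It thought a hydride-like transfer from a methyl group to a carboxyl carbon would demand a great deal of distortion, so the barrier should pay for that distortion. The forecaster argued that C4 would have to release H4 before C3 could bond to it, so C4-H4 should change before C3-H4. It reasoned that the proton-like motion of H6 would be easier than the hydride-like motion of H4, so the path should run in two stages.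

B: How are energies and bond orders counted here?

A: Barriers are counted from the minimum at the reactant end of the path; unless something else is named they are given in electronic energy, in the gas phase, at B3LYP-D3(BJ)/def2-SVP; by bond order is meant the Wiberg bond order in the IAO basis.

B: Near the start of the stretch, where do H6 and H4 stand?

A: At 3% of the stretch of the path in which the bonds change the electronic energy at B3LYP-D3(BJ)/def2-SVP in the gas phase is 33.5 kcal/mol above the minimum at the reactant end of the path, with C3-H4 at 1.94 Å (bond order 0.03), O8-H6 at 1.68 Å (0.06), C4-H4 at 1.10 Å (0.93), C6-H6 at 1.07 Å (0.85).

B: Where does the transition state lie?

A: The transition state lies at 54% of the stretch of the path in which the bonds change. Watch H6 and H4 there: at 54% of the stretch of the path in which the bonds change the electronic energy at B3LYP-D3(BJ)/def2-SVP in the gas phase is 89.2 kcal/mol above the minimum at the reactant end of the path, with C3-H4 at 1.51 Å (bond order 0.34), O8-H6 at 1.07 Å (0.65), C4-H4 at 1.29 Å (0.58), C6-H6 at 1.69 Å (0.21). The point at 54% of that stretch is not the path's end: its energy stands 69.5 kcal/mol above the minimum at the product end of the path. The step has a reaction energy in electronic energy between the minima at the two ends of the path at B3LYP-D3(BJ)/def2-SVP in the gas phase that comes to 19.7 kcal/mol.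

B: How far have the bonds come at the transition state?

A: The blind forecast that the transition state would be late does not hold: judged by how far the bond changes have come at the transition state, 58% on average (under 40% early, over 60% late), the transition state is central; the per cent of the stretch says where it lies on the way, which is another measure.

B: Do the bonds change together or one after the other?

A: Along the path C6-H6 changes before C4-H4. The blind forecast that the path would run in two stages does not hold: the path runs in one stage. For the pair C4-H4 and C3-H4, the forecast that C4-H4 would change before C3-H4 along the path stays open: the calculation does not settle it.

B: How high is the barrier?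

A: The calculation gives a barrier of 98.4 kcal/mol in electronic energy above the minimum at the reactant end of the path at ωB97M-V/def2-TZVP//B3LYP-D3(BJ)/def2-SVP in the gas phase. Beside it stands a barrier of 89.2 kcal/mol in electronic energy above the minimum at the reactant end of the path at B3LYP-D3(BJ)/def2-SVP in the gas phase. The blind forecast of 64.0 kcal/mol for the barrier in electronic energy above the minimum at the reactant end of the path at B3LYP-D3(BJ)/def2-SVP in the gas phase came out 25.2 kcal/mol too low.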